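Bonds to make and break in `C/[N:9]=[N+:5](\C)[N-:2]C1CC1.FC(F)[C:4]#[CH:8]>>C[N:9]1[N:5](C)[N:2](C2CC2)[CH:8]=[C:4]1C(F)F`: N9-C4 and N2-C8 form, N9-N5 drops to a single bond, C4-C8 drops to a double bond. Nothing breaks outright, as drawn.

Read the left side carefully. `C/[N:9]=[N+:5](\C)[N-:2]C1CC1` is an open chain of three nitrogens. N9 is the end with a methyl group and a double bond to N5. N5 is the middle atom, with the second methyl group and the formal positive charge. N2 is the other end, with the formal negative charge and the cyclopropyl group. The other reactant, `[CH:8]#[C:4]C(F)F`, is a terminal alkyne: C4 carries the difluoromethyl group, C8 carries the hydrogen, and a triple bond joins the two.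

So what has to happen? Each end of the nitrogen chain needs a carbon of the alkyne. N9 goes to C4 and N2 goes to C8, so the end with the methyl group lands on the carbon with the difluoromethyl group, and the end with the cyclopropyl group lands on the carbon with the hydrogen. Both new bonds belong to the same step, and at the saddle point N9, N5, N2, C8 and C4 form a ring of five atoms.

Now the right side, `C[N:9]1[C:4](C(F)F)=[CH:8][N:2](C2CC2)[N:5]1C`. The drawn product holds a ring of five atoms: three nitrogens in a row and two carbons. Each nitrogen there has three single bonds and no formal charge, so the charges on N5 and N2 are gone as drawn. The cyclopropyl group stays on N2 with its three-membered ring untouched, and the difluoromethyl group stays on C4. C8 keeps its hydrogen, and a double bond joins it to C4.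

How high is the climb to that saddle point?

No structure was relaxed in a solvent: each number there rests on single points at the gas-phase geometries and is set against the gas phase; energies are electronic, at B3LYP-D3(BJ)/def2-SVP, the barrier counted from the complex of the two partners; 0.5 kcal/mol or less counts as about the same.

The calculation puts this step at a barrier of 15.9 kcal/mol in the gas phase.

Acetonitrile raises the barrier by 1.2 kcal/mol in the conductor-like model and raises it by 1.0 kcal/mol in SMD.

Toluene raises the barrier by 0.7 kcal/mol in the conductor-like model and raises it by 0.2 kcal/mol in SMD: the second counts as about the same as in the gas phase.

Acetonitrile and toluene leave the barrier about where the other does, 0.5 kcal/mol apart, both in the conductor-like model.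

Charges are IAO charges.

The labelled atoms are N9, N5 and N2 of the nitrogen chain and C4 and C8 of the alkyne; at them N9-C4 and N2-C8 form, N9-N5 drops to a single bond and C4-C8 drops to a double bond.

Signs aside, the labelled atoms bear 0.20 e less charge at the transition state than at the reactant end of the path.

Take 100 steps computed alike whose labelled atoms bear over 0.10 e less charge, signs aside, at the transition state: acetonitrile in the conductor-like model lowers the barrier in 31 of them, leaves it about the same in 35 and raises it in 34; this step is among the 34 with the higher barrier; in SMD acetonitrile raises this step's barrier.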